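Student: Which bond forms in `[CH:8](CN(C(=O)[C@@H](N)CCc1ccccc1)c1c(N)ccc(C(=O)N[C@H](C(=O)OC)C)[c:4]1)=[CH2:2]>>[C@H](C)(C(OC)=O)NC(=O)c1[c:4]2[C@@H:8]([CH2:2])CN(C([C@@H](N)CCc3ccccc3)=O)c2c(cc1)N`, and what is the barrier?

Tutor: Begin with the drawn structures. C4 carries the open valence on the benzene ring, and it stands between two substituted ring carbons. One of them bears the amide group. The other bears the nitrogen, which holds an acyl group and the allyl group. In that allyl group, C8 is the internal alkene carbon and C2 the terminal one. In the product, C2 carries the open valence. C8-C4 forms, and C2-C8 falls to a single bond.

As drawn, the step is a five-membered ring closure by an aryl radical on an allyl group.

What could one foresee from this alone? The forecaster reasoned that aryl radicals were among the most reactive carbon radicals and would add to unactivated alkenes easily. It thought that the short tether would exact some price in the closure. The forecaster assumed that freezing the allyl rotors would add an entropy cost to the free energy barrier. An early transition state should keep C8-C4 long, and the forecaster reasoned that the tether would shorten it slightly.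

Now compare the calculated structures. The reactant has C2-C8 measuring 1.33 Å at the start of the path. The transition state shows C8-C4 at 2.24 Å in the transition structure, with C2-C8 of length 1.35 Å in the transition state beside it. The forecast of 2.25 Å for C8-C4 was 0.01 Å too long. The product has a C8-C4 separation of 1.53 Å at the end of the path, and with it C2-C8 measuring 1.48 Å at the product end.

That brings us to your question about the energy. Here is what the numbers mean: values are gas-phase free energy (low modes treated after Grimme, 1 atm and 298 K), measured from the starting minimum. Both geometries and energies were computed with a neural network potential, OrbMol v2.

The climb comes out as a barrier of 5.2 kcal/mol. The blind forecast of 6.5 kcal/mol for the barrier proved 1.3 kcal/mol too high. The path was followed from one initial conformer.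

And the balance of the whole step? The computation shows a reaction energy that comes to -25.5 kcal/mol from start to end of the path. The potential was built to copy ωB97M-V/def2-TZVPD.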